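`[CH:2]#[N+:3][O-:5].COc1ccc(C[C:8]#[CH:1])cc1`

One swap separates the two reactions: the hydrogen on C2 of `C#[N+][O-]` is replaced by a bromine in `[O-][N+]#CBr`. Everything else stays put, including the alkyne partner `[CH:1]#[C:8]Cc1ccc(OC)cc1`, with its methylene carrying the methoxyphenyl ring on C8 and its terminal hydrogen on C1. Here is the bromo reaction with the reacting atoms labelled: `Br[C:2]#[N+:3][O-:5].COc1ccc(C[C:8]#[CH:1])cc1>>COc1ccc(C[c:8]2[c:2](Br)[n:3][o:5][cH:1]2)cc1`. Reading it off, C2-C8 forms and O5-C1 forms, so C2, N3, O5, C1 and C8 end up in a ring of five atoms. C2 is one of the atoms that picks up a new bond, so the swapped group stands directly on a reacting atom, with no spacer in between.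

Two things are open. What does the swap do to the barrier? And what happens at each of the two new bonds in the transition state?

What follows is electronic energy at ωB97M-V/def2-TZVP on geometries from B3LYP-D3(BJ)/def2-SVP in the gas phase wherever nothing else is named, with each barrier counted from the separated molecules. In the calculation, going from the hydrogen member to the bromo member lowers the barrier in electronic energy above the separated molecules at ωB97M-V/def2-TZVP//B3LYP-D3(BJ)/def2-SVP in the gas phase by 4.2 kcal/mol, from 15.5 kcal/mol to 11.3 kcal/mol.

Now the two transition states, one bond at a time. For the words used from here on, by bond order is meant the Wiberg bond order in the IAO basis, by charge the IAO charge, at B3LYP-D3(BJ)/def2-SVP. Start at C2-C8, the new bond on the atom carrying the swapped group. In the optimised structures, C2-C8 at the transition state of the hydrogen member, 2.19 Å, is shorter than that bond at the transition state of the bromo member, 2.29 Å.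

Then the other new bond, O5-C1. O5 is two bonds from C2, through N3. Here the computed structures give this: O5-C1 at the transition state of the bromo member, 2.33 Å, is shorter than that bond at the transition state of the hydrogen member, 2.37 Å.

How evenly do the two bonds progress in the bromo member? The calculation finds that at the transition state of the bromo member, C2-C8 and O5-C1 are about equally far along. As for the position of the saddle point along the path, the transition state is early in both members.

Next, the four atoms that take part in the new bonds. On these, the two members are about the same in the charge on C2, the charge on O5, the charge on C8 and the charge on C1, all at the transition state.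

Where does the step end? The hydrogen member closes to `COc1ccc(Cc2cnoc2)cc1` and the bromo member to `COc1ccc(Cc2conc2Br)cc1`. For these two endpoints, the computed result is that the reaction energy in electronic energy between the separate, relaxed molecules of the two sides at ωB97M-V/def2-TZVP//B3LYP-D3(BJ)/def2-SVP in the gas phase for the hydrogen member, -83.5 kcal/mol, is higher than that for the bromo member, -92.1 kcal/mol.

A second computed pair of barriers belongs in these notes as well: the barrier in electronic energy above the separated molecules at B3LYP-D3(BJ)/def2-SVP in the gas phase for the bromo member, 6.5 kcal/mol, is lower than that for the hydrogen member, 11.3 kcal/mol.

Does the C2-C8 distance at the transition state go along with the barrier here?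

In this pair the lower barrier in electronic energy above the separated molecules at ωB97M-V/def2-TZVP//B3LYP-D3(BJ)/def2-SVP in the gas phase goes with the longer C2-C8 distance at the transition state.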